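Look at the groups on and next to the reacting atoms in this drawing: `CC(=O)c1ccc([C@@H:2]([CH3:8])[O:9][CH:3]=[O:7])cc1>>CC(=O)c1ccc([CH:2]=[CH2:8])cc1.[O:9]=[CH:3][OH:7]`. The step drawn here, read from left to right, is an ester pyrolysis (syn elimination of an acid from a carboxylic or carbonic ester).

Your reactant, `CC(=O)c1ccc([C@@H:2]([CH3:8])[O:9][CH:3]=[O:7])cc1`, is a formate ester. What sits on C2? Four things: one hydrogen, the methyl carbon C8, the ester oxygen O9 and a benzene ring, and that ring carries an acetyl group para to C2. As drawn, C2 is a stereocentre. And next to C2? C8 bears three hydrogens, and H8 is the one among them that moves. On the far side of O9 stands the formyl carbon C3, with its own hydrogen and a double bond to O7. The benzene ring and the acetyl group carry no labels: no bond of theirs changes.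

Which bonds do change? Start at the hydrogen. The H8-C8 bond breaks, and H8-O7 forms. The C2-O9 bond breaks as well. The remaining three changes are changes of order: C8-C2 rises to a double bond, O9-C3 rises to a double bond, and C3-O7 drops to a single bond. How many atoms take part? Six: C2, C8, H8, O7, C3 and O9, and at the saddle point they form a ring of six atoms.

What are the products? There are two molecules. In `[CH2:8]=[CH:2]c1ccc(C(C)=O)cc1` the new feature is a vinyl group on the benzene ring, with C2 bearing one hydrogen and a double bond to C8. The other product, `[O:9]=[CH:3][OH:7]`, is formic acid, where O9 is now the carbonyl oxygen on C3 and O7 bears the former H8.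

Both barriers count from the reactant at its lowest located minimum, at B3LYP-D3(BJ)/def2-SVP, with geometries and harmonic frequencies of that level, as an ideal gas at 298.15 K and 1 atm; in this class one molecule passes through the saddle point. A Gibbs free energy of activation adds to the electronic barrier the changes in zero-point energy, thermal enthalpy and, times minus the temperature, entropy. The barrier goes from 43.8 kcal/mol in electronic energy to 39.1 kcal/mol in free energy: by -4.7 kcal/mol. One molecule keeps its translation and nearly all its rotation: the entropy term alone comes to -0.3 kcal/mol. Over 208 counted reactions of the class: a median of -4.8 kcal/mol, -5.8 kcal/mol to -3.8 kcal/mol for four in five; here it lies inside that range. Taking 4.8 kcal/mol off the electronic barrier of each of these reactions gave the one in free energy to within 1.0 kcal/mol in at least four cases in five: the margin to keep. Here: 43.8 kcal/mol less 4.8 kcal/mol leaves 39.0 kcal/mol, against 39.1 kcal/mol computed: 0.1 kcal/mol apart, inside the margin.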